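Student: In `Cc1ccc(/[CH:4]=[CH:9]/[CH2:8][O:6][C:7](C(Cl)(Cl)Cl)=[NH:5])cc1>>Cc1ccc([C@H:4]([CH:9]=[CH2:8])[NH:5][C:7](C(Cl)(Cl)Cl)=[O:6])cc1`, which bonds change, and in what order?

Tutor: Let us take it patiently, starting with what sits on the reacting atoms. On the left, C4 carries a hydrogen and a benzene ring with a methyl group opposite the point of attachment, and C4 is joined to C9 by a double bond. C9 is joined to C8, a methylene group, and C8 is bonded to O6. O6 is bonded to C7, which carries the trichloromethyl group and is joined to N5 by a double bond. N5 carries a hydrogen.

The step drawn here, read from left to right, is a [3,3]-sigmatropic rearrangement of an allylic imidate to an amide (the Overman type).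

Now compare the right-hand side. C4 keeps its ring and its hydrogen, and it is now bonded to N5. C9 is joined to C8 by a double bond, and C8 has become a terminal methylene group. C7 keeps the trichloromethyl group and is joined to O6 by a double bond. As drawn, one bond forms and one breaks: N5-C4 forms and O6-C8 breaks. C7-O6 rises to a double bond, C8-C9 rises to a double bond, N5-C7 drops to a single bond, and C9-C4 drops to a single bond. At the transition state the reacting atoms form a ring of six atoms, and its shape is a chair.

Two conventions come next, for the numbers. Throughout, barriers are counted from the minimum at the reactant end of the path; unless something else is named they are given in electronic energy, in the gas phase, at B3LYP-D3(BJ)/def2-SVP. Likewise, bond orders are Wiberg bond orders in the IAO basis.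

Look at N5 and C4, and at O6 and C8: 2% into the stretch of the path in which the bonds change, the electronic energy at B3LYP-D3(BJ)/def2-SVP in the gas phase stands at 16.0 kcal/mol above the minimum at the reactant end of the path; N5-C4 is 2.58 Å long (bond order 0.03), O6-C8 is 1.54 Å long (0.81).

Where does the transition state lie? The transition state lies at 43% of the stretch of the path in which the bonds change.

How high is it? The calculation finds a barrier in electronic energy above the minimum at the reactant end of the path at B3LYP-D3(BJ)/def2-SVP in the gas phase that comes to 28.1 kcal/mol. Beside it stands a barrier in electronic energy above the minimum at the reactant end of the path at ωB97M-V/def2-TZVP//B3LYP-D3(BJ)/def2-SVP in the gas phase that comes to 34.3 kcal/mol.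

How far have the bond changes come at that point? Judged by how far the bond changes have come at the transition state, 46% on average (under 40% early, over 60% late), the transition state is central; the per cent of the stretch says where it lies on the way, which is another measure.

Do N5-C4 and O6-C8 change together or one after the other? Along the path N5-C4 lags behind O6-C8. In the computed path, O6-C8 reaches half of its change at 32% of the stretch of the path in which the bonds change, and N5-C4 reaches half of its change at 63% of that stretch. The path has a single stage.

Look again at the same two pairs of atoms, N5 with C4 and O6 with C8: 75% into the stretch of the path in which the bonds change, the electronic energy at B3LYP-D3(BJ)/def2-SVP in the gas phase stands at 20.1 kcal/mol above the minimum at the reactant end of the path; N5-C4 is 1.90 Å long (bond order 0.63), O6-C8 is 2.38 Å long (0.07).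

The point at 75% of that stretch is not the path's end: its energy stands 33.4 kcal/mol above the minimum at the product end of the path. The step as a whole comes out with a reaction energy of -13.3 kcal/mol in electronic energy between the minima at the two ends of the path at B3LYP-D3(BJ)/def2-SVP in the gas phase.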